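Start with what the forecaster could see, and what it could not. It had the two drawn molecules, the product, the list of bonds that change, and the method that was going to be used. It had no energy, no length and no bond order. You are in the same position for the next few minutes.

Who are the players? Partner A is `C[CH3:5]`, which bears C5 and H5, and partner B is `C=[C:4]=[CH:9][CH:6]=[CH2:8]`, which bears C4, C6, C8 and C9. The whole step reads `C[CH3:5].C=[C:4]=[CH:9][CH:6]=[CH2:8]>>C=[C:4](/[CH:9]=[CH:6]\[CH3:8])[CH2:5]C`. Follow the labels with me. C5-H5 breaks. C5-C4 forms, and C8-H5 forms. In the drawing, C4-C9 drops to a single bond, C9-C6 rises to a double bond, and C8-C6 drops to a single bond. Now count the atoms that take part: C5, H5, C8, C6, C9 and C4. The reacting atoms form a ring of six atoms at the transition state.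

How did the forecaster go on from there? The forecaster reasoned that the hydrogen comes from a saturated carbon with no double bond next to it, so that the breaking bond should be strong and stiff. It reasoned that the cumulated system would end as a conjugated diene, and it expected the reaction to release energy for that reason. The barrier should still be very high, the forecaster argued, since stretching an unactivated bond and bending the methylene end toward C4 would have to be paid for. What look would the saddle point have? The forecaster thought that a favourable energy balance and a stiff breaking bond should pull in opposite directions, so it expected a central transition state. The forecaster pictured C5-H5 stretched clearly past its resting length, and it expected C5-C4 to be still long.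

Now to the calculation, and geometry comes before energy. Begin with the bond to hydrogen that is given up. The optimised path has C5-H5 measuring 1.10 Å at the reactant end of the path, and at the saddle point you find C5-H5 measuring 1.43 Å at the transition state. On this length, the forecast of 1.40 Å for C5-H5 was 0.03 Å too short, which counts as a hit. Where is the hydrogen going? Its new bond appears as C8-H5 measuring 1.36 Å. And the carbon-carbon contact? In the same structure you read C5-C4 measuring 2.32 Å. The forecast of 2.15 Å for C5-C4 was 0.17 Å too short. For scale, the path ends with C5-C4 measuring 1.51 Å at the product end of the path.

What moves when the system crosses the top? The saddle point has a single imaginary frequency of 1566i cm-1. Look at how that motion is shared out: of the stretching of the three forming and breaking bonds in the imaginary mode, C5-H5 makes up 50%, and of the stretching of the three forming and breaking bonds in the imaginary mode, C8-H5 makes up 49%. For the third bond, of the stretching of the three forming and breaking bonds in the imaginary mode, C5-C4 makes up 0%.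

Lengths are one way to look at a bond; bond orders are another. A word on definitions: the bond orders are of Wiberg's kind, in the IAO basis and the charges are IAO charges, at B3LYP-D3(BJ)/def2-SVP. With that settled, C5-H5 has made 56% of its change in bond order at the transition state, and C8-H5 has made 50% of its change in bond order. For the carbon-carbon bond, C5-C4 has made 36% of its change in bond order. The calculation adds that at the transition state, C5-C4 is less advanced than C5-H5. Over the whole set, the three forming and breaking bonds have made 47% of their change in bond order on average at the transition state. As to where the saddle point lies along the way, the blind forecast that the transition state would be central holds: this is a central transition state.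

Does charge pass between the two molecules? A look at the fragments says that partner A has given up 0.11 e of charge at the transition state.

Only now do you need energies, and you need their convention: the level is ωB97M-V/def2-TZVP//B3LYP-D3(BJ)/def2-SVP in the gas phase and the energies are given in electronic energy, unless something else is named; a barrier is counted from the complex of the two partners. From end to end the computation yields a reaction energy in electronic energy between the minima at the two ends of the path at ωB97M-V/def2-TZVP//B3LYP-D3(BJ)/def2-SVP in the gas phase that comes to -32.4 kcal/mol. And how high is the climb? The saddle point stands at a barrier of 56.5 kcal/mol in electronic energy above the complex of the two partners at ωB97M-V/def2-TZVP//B3LYP-D3(BJ)/def2-SVP in the gas phase. Against that figure, the blind forecast of 55.0 kcal/mol for the barrier in electronic energy above the complex of the two partners at ωB97M-V/def2-TZVP//B3LYP-D3(BJ)/def2-SVP in the gas phase was 1.5 kcal/mol too low, which counts as a hit.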